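What does the barrier of this step come to in two kinds of calculation, and what do I allow for on a next step of its class?

Start with the groups at the reacting atoms, in the step as drawn: `Fc1cc(F)cc([C:6](=[CH2:4])[N-:8][N+:2]#[C:5]c2ccccc2)c1>>Fc1cc(F)cc([C:6]2=[N:8][N:2]=[C:5](c3ccccc3)[CH2:4]2)c1`. The step drawn here, read from left to right, is a 1,5-electrocyclisation of an N-vinyl nitrile imine.

Take the reactant atom by atom along its open chain. C4 is a terminal methylene carbon, with two hydrogens and a double bond to C6. C6 carries an aryl group, a phenyl ring with a fluorine atom on each of its two meta positions, and it is also bonded to N8. N8 bears the formal negative charge and links C6 to N2. N2 bears the formal positive charge and is triply bonded to C5. C5 carries a plain phenyl ring and has no other substituent. The chain therefore runs through five atoms, C4, C6, N8, N2 and C5, with an aryl ring on C6 and another on the end atom C5, while the other end atom, C4, has only its hydrogens.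

Now compare the two drawings bond by bond. C5-C4 forms, and it is the one new bond between the two ends of the chain. C6-C4 drops to a single bond. N8-C6 rises to a double bond. C5-N2 drops from a triple to a double bond. The single bond between the two nitrogen atoms is drawn on both sides, and both aryl rings are spectators in the drawing.

The product is a neutral five-membered ring with two adjacent nitrogen atoms. C4 is now the ring's methylene carbon, bonded to both C5 and C6, and each of these two still bears its aryl ring.

Both barriers are electronic energies in the gas phase, counted from the reactant at its lowest located minimum, on geometries from B3LYP-D3(BJ)/def2-SVP. The barrier of this step: 16.5 kcal/mol at B3LYP-D3(BJ)/def2-SVP; 15.4 kcal/mol at B3LYP-D3(BJ)/def2-TZVP; the move, -1.1 kcal/mol. Its class, 52 steps computed alike, has a median of -1.1 kcal/mol for that change, with eight of ten from -1.4 kcal/mol to -0.9 kcal/mol: this step lies inside that span. For a next step of this class computed alike: add the class's median to the barrier at B3LYP-D3(BJ)/def2-SVP and allow for 0.3 kcal/mol: in eight of ten or more of these steps the sum lay that near the barrier at B3LYP-D3(BJ)/def2-TZVP. For this step too the sum came within the allowance: 15.4 kcal/mol, 0.0 kcal/mol from its barrier at B3LYP-D3(BJ)/def2-TZVP; taken as it is, the barrier at B3LYP-D3(BJ)/def2-SVP misses that at B3LYP-D3(BJ)/def2-TZVP by 1.1 kcal/mol; this step is one of the 52 steps counted.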